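`C[C:3]#[N+:9][O-:4].COC[C:7]#[CH:1]>>COC[c:7]1[c:3](C)[n:9][o:4][cH:1]1`

`N#Cc1cccc([C:3]#[N+:9][O-:4])c1.COC[C:7]#[CH:1]>>COC[c:7]1[c:3](-c2cccc(C#N)c2)[n:9][o:4][cH:1]1`

As drawn, from left to right, either reaction is a 1,3-dipolar cycloaddition of a nitrile oxide to an alkyne.

Both reactions share the alkyne and the reacting core of the nitrile oxide. The alkyne is a terminal one: C1 carries a hydrogen, and C7 carries a methoxymethyl group, a methylene linked through an ether oxygen to a methyl group. The reacting core of the nitrile oxide is a chain of three atoms: C3 is triply bonded to N9, which bears a formal positive charge and is singly bonded to O4, which bears a formal negative charge. In both the methyl member and the 3-cyanophenyl member, two bonds form: C3-C7 joins the carbon end of the nitrile oxide to the substituted alkyne carbon, and O4-C1 joins its oxygen end to the terminal alkyne carbon. No bond breaks as drawn; C3-N9 and C7-C1, triple in the reactants, stand as ring bonds in the product. The one group that is changed sits on C3, an atom at which a new bond forms. In the methyl member it is a methyl group. In the 3-cyanophenyl member it is a benzene ring attached to C3 through one ring carbon, with a cyano group at the meta position to that attachment. Each product is an isoxazole, a ring of five atoms running O4, N9, C3, C7, C1. In each, C1 keeps its hydrogen and C7 its methoxymethyl group.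

Either member's barrier starts from the separated molecules; every barrier below is an electronic energy in the gas phase; a gap is called only where it is larger than 1.0 kcal/mol; one set of geometries, from B3LYP-D3(BJ)/def2-SVP, serves both levels. At B3LYP/def2-SVP the barrier is 15.2 kcal/mol for the methyl member and 17.7 kcal/mol for the 3-cyanophenyl member: the methyl member has the lower barrier, by 2.5 kcal/mol. The methyl member comes to a barrier of 9.0 kcal/mol at B3LYP-D3(BJ)/def2-SVP, the 3-cyanophenyl member to one of 9.1 kcal/mol; the gap, 0.1 kcal/mol, is too close to call. From B3LYP/def2-SVP to B3LYP-D3(BJ)/def2-SVP the methyl member's barrier moves by -6.2 kcal/mol and the 3-cyanophenyl member's by -8.6 kcal/mol; the gap, the 3-cyanophenyl member's barrier less the methyl member's, goes from +2.5 kcal/mol to +0.1 kcal/mol: a move of 2.4 kcal/mol. With 342 pairs of 234 reactions of this class counted, a barrier's move has a median size of 6.2 kcal/mol, a gap's move one of 0.4 kcal/mol, and eight of ten gaps move by no more than 1.0 kcal/mol; 188 of the pairs have a gap that is called at B3LYP/def2-SVP: at B3LYP-D3(BJ)/def2-SVP the order is kept in 162 of these, turned round in none and too close to call in 26; this pair is one of those counted. Where a further pair of the class comes in, the gap at B3LYP/def2-SVP carries over to B3LYP-D3(BJ)/def2-SVP as it is, within 1.0 kcal/mol in eight cases of ten; a single barrier is another matter: its median move, 6.2 kcal/mol, is at least twice the gap's, 0.4 kcal/mol; what is counted is what the change of level does to a pair's gap, not the error of either level. This pair's gap moves by 2.4 kcal/mol, beyond the allowance of 1.0 kcal/mol; the order of the two is called at B3LYP/def2-SVP and too close to call at B3LYP-D3(BJ)/def2-SVP.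

How often such an estimate holds was counted on some computed cases of the class; for further cases it may hold less often.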